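In `C[N+:2](=[CH2:3])[N-:9]C(=O)C(F)(F)F` the nitrogen N9 carries the formal negative charge and an acyl group, N2 carries the formal positive charge and a methyl group, and C3 is a methylene end double-bonded to N2. In the alkyne `N#CC[C:4]#[CH:1]` the terminal carbon C1 bears a hydrogen, and the internal carbon C4 bears the cyanomethyl group. The reaction as drawn is `C[N+:2](=[CH2:3])[N-:9]C(=O)C(F)(F)F.N#CC[C:4]#[CH:1]>>C[N:2]1[CH2:3][CH:1]=[C:4](CC#N)[N:9]1C(=O)C(F)(F)F`. C3-C1 and N9-C4 are the two new bonds, C3-N2 drops to a single bond, and C1-C4 drops from a triple to a double bond. The drawn product `CN1CC=C(CC#N)N1C(=O)C(F)(F)F` holds a five-membered ring.

The one change sits on the carbonyl carbon bonded to N9: the trifluoromethyl member has a trifluoromethyl group there, and the ethyl member, `CCC(=O)[N-:9][N+:2](C)=[CH2:3]`, has an ethyl group. N9 gains a bond, and the carbonyl carbon stands between N9 and the changed group.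

From the structures one would expect the acyl group to draw the negative charge of N9 into the carbonyl. With the trifluoromethyl group this pull should be stronger and N9 should be less nucleophilic. The forecaster reasoned that the alkyne would rely on the dipole as the donor. A weaker donor should then mean a wider frontier gap and a higher barrier for the trifluoromethyl member. The forecaster reasoned that the more electrophilic C3 would offset only part of this loss. The forecaster expected the ethyl member to have the lower barrier and ventured a figure for the gap.

The setting, unless another is named: electronic energy, ωB97M-V/def2-TZVP//B3LYP-D3(BJ)/def2-SVP, the gas phase, with a barrier measured from the separated molecules. Turning to the order of the two members, the blind forecast that the ethyl member would have the lower barrier holds: the barrier in electronic energy above the separated molecules at ωB97M-V/def2-TZVP//B3LYP-D3(BJ)/def2-SVP in the gas phase for the ethyl member, 10.9 kcal/mol, is lower than that for the trifluoromethyl member, 12.1 kcal/mol. The size of the gap comes next: the blind forecast of 2.0 kcal/mol for the gap by which the ethyl member would lie below the other, both barriers taken in electronic energy above the separated molecules at ωB97M-V/def2-TZVP//B3LYP-D3(BJ)/def2-SVP in the gas phase, came out 0.8 kcal/mol too large, which counts as a hit. Set side by side, the barrier in electronic energy above the separated molecules at ωB97M-V/def2-TZVP//B3LYP-D3(BJ)/def2-SVP in the gas phase of the ethyl member lies 1.2 kcal/mol below that of the trifluoromethyl member.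

The transition states come next. The bond orders are of Wiberg's kind, in the IAO basis, at B3LYP-D3(BJ)/def2-SVP. The acyl group stands on N9. The bonds to ask about are N9-C4 and then C3-C1. In the optimised structures, the transition state is early in both members, and the two members are about the same in the C3-C1 distance, the N9-C4 distance, the share of its change in bond order that C3-C1 has made and the share of its change in bond order that N9-C4 has made, all at the transition state. The step ends in the ring product, and the reaction energy in electronic energy between the separate, relaxed molecules of the two sides at ωB97M-V/def2-TZVP//B3LYP-D3(BJ)/def2-SVP in the gas phase for the ethyl member, -68.0 kcal/mol, is lower than that for the trifluoromethyl member, -61.7 kcal/mol. The level of the geometries has its own pair of barriers: the barrier in electronic energy above the separated molecules at B3LYP-D3(BJ)/def2-SVP in the gas phase for the trifluoromethyl member, 6.3 kcal/mol, and that for the ethyl member, 6.2 kcal/mol, are about the same.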